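Student: How high is the barrier when `C=COC=O` splits into `C=O` and `C=C=O`, and how near could somebody come who had nothing but the drawings?

Begin with what the forecaster could see. It had the labelled reaction, `C=[CH:8][O:6][CH:2]=O>>O=[CH2:2].C=[C:8]=[O:6]`, and the list of bonds that change. C2-H8 forms, C8-H8 breaks and C2-O6 breaks, while the drawing shows that C8-O6 rises to a double bond. It also knew the method and the medium, and what was asked. It saw no energy, no distance and no bond order from the calculation.

From that it worked forward. The forecaster reasoned that H8, C8, O6 and C2 would have to close into a ring of four atoms at the transition state. It thought that a hydrogen wants to be handed over in a roughly straight line, and that so small a ring would force a sharp bend. The forecaster argued that such a shift should therefore be costly. It expected an extra cost on top of a simple hydrogen shift, since the bond between C2 and O6 would have to be broken to a good extent as well. On geometry, the forecaster pictured H8 roughly between its two carbons, with both bonds to it expected to be stretched to a like degree. It reasoned that the ring would keep the hydrogen close to a symmetric position, so that the transition state should be central.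

The RGD1 data set gives the saddle point and the energies: electronic energies at B3LYP-D3/TZVP in the gas phase, each side as the set optimised it, each molecule on its own. Ours, on the set's geometries, are the bond orders (Wiberg, IAO basis) and the IAO charges, at B3LYP-D3(BJ)/def2-SVP. The set assigned the saddle point to this reaction with a trained classifier, and it reports no path followed from it at a DFT level.

Take the hydrogen's new partner to begin with. The optimised saddle point has a C2-H8 distance of 1.44 Å at the transition state. On that distance, the forecast of 1.40 Å for C2-H8 is 0.04 Å shorter than the calculated value and counts as a hit. Now look at the bond that H8 gives up: the same structure shows a C8-H8 distance of 1.30 Å. The forecast of 1.45 Å for C8-H8 is 0.15 Å longer than the calculated value and counts as a hit. The third changing bond is the one between the formyl carbon and the ester oxygen, and for it the geometry has a C2-O6 distance of 1.95 Å.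

Lengths are one gauge, and bond orders are another. Here is how far each bond has come: C2-H8 has made 39% of its change in bond order, and C8-H8 has made 48% of its change in bond order. For the carbon-oxygen bond, C2-O6 has made 68% of its change in bond order. Beside it, C8-O6 stands with a bond order of 1.38 for C8-O6. Over all three, on average the three forming and breaking bonds stand at 51% of their change in bond order. As for where the saddle point lies between the two sides, the blind forecast that the transition state would be central holds: the transition state is central.

Now your question about the energies. Comparing the two sides, the calculation finds a reaction energy that comes to 25.0 kcal/mol. For the back reaction there is a 46.9 kcal/mol reverse barrier above the separate products. In the forward direction the saddle point means a barrier of 71.9 kcal/mol above the reactant. Set against that number, the blind forecast of 65.0 kcal/mol for the barrier lies 6.9 kcal/mol under the calculated value.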